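I write the step down in full: `C=C/[CH:9]=[N+:3](/C)[CH2-:1].C/[CH:4]=[CH:8]\OC(F)(F)F>>C=C[C@@H:9]1[N:3](C)[CH2:1][C@H:4](C)[C@@H:8]1OC(F)(F)F`. I take the left partner alone, `C=C/[CH:9]=[N+:3](/C)[CH2-:1]`. C9 carries a vinyl group and a hydrogen. C9 is double-bonded to N3. N3 carries a methyl group and the formal positive charge. N3 is also joined to C1. C1 is a methylene end with the formal negative charge. So C9, N3 and C1 are the reacting atoms of this partner.

Now the right partner, `C/[CH:4]=[CH:8]\OC(F)(F)F`. C4 and C8 share the double bond. C4 bears a methyl group. C8 bears an oxygen. That oxygen carries the trifluoromethyl group.

Now the other side of the arrow, `C=C[C@@H:9]1[N:3](C)[CH2:1][C@H:4](C)[C@@H:8]1OC(F)(F)F`. Two bonds form: C9-C8 and C1-C4. C9-N3 drops to a single bond. C8-C4 drops to a single bond. The product holds a five-membered ring made of N3, C1, C4, C8 and C9. The vinyl group stays on C9. The methyl group stays on N3. The other methyl group stays on C4. The oxygen with its trifluoromethyl group stays on C8. I commit to that reading.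

The step drawn here, read from left to right, is a 1,3-dipolar cycloaddition of an azomethine ylide to an alkene.

Two things stay open for me: how high the barrier is and where the transition state lies. I need a scale for both. What follows is electronic energy at B3LYP-D3(BJ)/def2-SVP in the gas phase, with each barrier counted from the complex of the two partners, wherever nothing else is named. By bond order is meant the Wiberg bond order in the IAO basis, by charge the IAO charge.

I watch the two forming bonds, C9-C8 and C1-C4. 26% of the way along the stretch of the path in which the bonds change, the electronic energy at B3LYP-D3(BJ)/def2-SVP in the gas phase lies 5.8 kcal/mol above the complex of the two partners; C9-C8 measures 2.66 Å (bond order 0.16), C1-C4 measures 2.36 Å (0.25).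

Where does the transition state lie? The transition state comes at 32% of the stretch of the path in which the bonds change.

How high is it? The calculation finds a 6.2 kcal/mol barrier in electronic energy above the complex of the two partners at B3LYP-D3(BJ)/def2-SVP in the gas phase. Beside that stands a 7.9 kcal/mol barrier in electronic energy above the complex of the two partners at ωB97M-V/def2-TZVP//B3LYP-D3(BJ)/def2-SVP in the gas phase.

How far have the two forming bonds come there? Early or late is judged here by the bond orders: on average the two forming bonds have come 27% of their way at the transition state (early under 40%, late over 60%), which makes it early; the place on the way, in per cent of the stretch, is a second measure. The path runs in one stage.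

I go on along the path. I look at C9-C8 and C1-C4 again. 77% of the way along the stretch of the path in which the bonds change, the electronic energy at B3LYP-D3(BJ)/def2-SVP in the gas phase lies 23.0 kcal/mol below the complex of the two partners; C9-C8 measures 2.07 Å (bond order 0.70), C1-C4 measures 1.65 Å (0.92).

From the point at 77% of that stretch the energy has 30.2 kcal/mol yet to fall to the minimum at the product end of the path. The calculation gives a -53.2 kcal/mol reaction energy in electronic energy between the minima at the two ends of the path at B3LYP-D3(BJ)/def2-SVP in the gas phase. With the geometries unchanged, a better level, ωB97M-V/def2-TZVP, gives this step a reaction energy of -62.7 kcal/mol.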